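What are the barrier of the step `O=C(N(C)Cc1ccccc1)/[CH:9]=[CH:7]\c1c(cccc1)OC(C)=O.[CH:1]1C[CH:4]=[CH:3][CH:2]=1>>C(Oc1ccccc1[C@@H:7]1[C@@H:4]2[CH:3]=[CH:2][C@H:1]([C@@H:9]1C(N(Cc1ccccc1)C)=O)C2)(=O)C` and the lengths of C7-C4 and C9-C1 at its transition state?

On seeing the structures the forecaster thought that the alkene of the substrate would be a poor partner for the cyclopentadiene. It reasoned that the nitrogen lone pair would feed the amide carbonyl and would weaken its pull on electrons compared with an ester or ketone. The forecaster thought that the cis arrangement would keep the amide and the ortho-substituted aryl ring from both lying flat. It expected a further penalty from lost aryl conjugation at the saddle point. The forecaster reasoned that the two partners should be fairly well bound to each other before reaction and that part of this binding would be lost at a rather compact transition state. It concluded that these costs would raise the barrier.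

For the geometry, the forecaster reasoned that C7 would be the electrophilic end of the alkene and that polarization by the amide would favour C7-C4. It argued that the aryl group at C7 could stabilize developing character there and that this would tend to even out the two bonds. It thought that the twisted amide would withdraw only weakly and that the two bonds should differ less on that account. The forecaster concluded that C7-C4 should be somewhat shorter at the transition state and that C9-C1 should be longer.

The reaction is a Diels-Alder reaction. The neural network potential OrbMol v2 supplied the geometries and energies. The potential approximates ωB97M-V with def2-TZVPD. A small network trained on like steps at the potential's target DFT level corrected geometries and energies alike. Energies are gas-phase electronic energy, counted from the complex of both partners.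

For the height of the step, the calculation gives a 22.8 kcal/mol barrier; the blind forecast of 23.0 kcal/mol for the barrier came out 0.2 kcal/mol too high. The step as a whole comes with a -23.1 kcal/mol reaction energy, between the path's two minima. Just one starting arrangement and conformer of the partners was followed.

Now the bonds. Wiberg bond orders and charges were computed with GFN2-xTB. As drawn, C7-C4 and C9-C1 are the new bonds. In the product C7-C9, C4-C3 and C2-C1 are single bonds, and C3-C2 is a double bond. The saddle point shows a C7-C9 bond order of 1.45. Within the cyclopentadiene ring it has a C4-C3 bond order of 1.52, a C3-C2 bond order of 1.38 and a C2-C1 bond order of 1.43.

Take C7-C4. The transition state carries a C7-C4 bond order of 0.25. Its optimised structure has a C7-C4 separation of 2.37 Å at the transition state; the guess of 2.13 Å for C7-C4 came out 0.24 Å too short. The product has C7-C4 at 1.57 Å at the product end of the path.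

The remaining new bond is C9-C1. The product has C9-C1 measuring 1.56 Å at the product end of the path. The saddle point carries a C9-C1 bond order of 0.39. Its geometry has C9-C1 measuring 2.08 Å at the saddle; the guess of 2.32 Å for C9-C1 was 0.24 Å too long. The carbonyl group on the alkene lies under the diene (endo), and the other approach is not told here.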